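`C[C:10]#[N+:3][N-:2][C:5]1=[C:6]([CH3:8])CCCC1`

The molecule holds a six-membered carbon ring with a nitrile imine chain on it. C5 of that ring carries N2, which bears the negative charge and is joined to N3, which bears the positive charge. N3 is triple-bonded to C10, and C10 carries a methyl group. C6 stands next to C5 and is double-bonded to it. C6 carries a second methyl group, C8, and H8 is one of the hydrogens of C8.

The step as drawn is `C[C:10]#[N+:3][N-:2][C:5]1=[C:6]([CH3:8])CCCC1>>C/[CH:10]=[N:3]/[N:2]=[C:5]1/CCCC[C:6]1=[CH2:8]`.

The step drawn here, read from left to right, is a [1,6] shift of hydrogen from a methyl group, cis to the dipole on the far carbon of the vinyl group, to the nitrile carbon of an N-vinyl nitrile imine, giving an azine. This shift is one of two rival steps of this nitrile imine, and this calculation does not show it to beat the other, ring closure to a 4H-pyrazole.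

H8-C8 breaks and H8-C10 forms. As drawn, C8-C6 rises to a double bond, C5-N2 rises to a double bond, C6-C5 drops to a single bond, and N3-C10 drops to a double bond.

How high does the energy climb from this reactant to the saddle point? Here the level is ωB97M-V/def2-TZVP//B3LYP-D3(BJ)/def2-SVP in the gas phase, energies are told in electronic energy and a barrier is measured from the reactant at its lowest located minimum, save where something else is named. For the shift of H8, the calculation finds a 26.3 kcal/mol barrier in electronic energy above the reactant at its lowest located minimum at ωB97M-V/def2-TZVP//B3LYP-D3(BJ)/def2-SVP in the gas phase.

Where does that count begin? Its zero is the reactant at its lowest located minimum. The minimum at the reactant end of the path is a starting point of its own, and from there the same saddle point has a 24.1 kcal/mol barrier in electronic energy above the minimum at the reactant end of the path at ωB97M-V/def2-TZVP//B3LYP-D3(BJ)/def2-SVP in the gas phase.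

What becomes of the number when the structures stay and the level changes? Keeping the structures of the saddle point and of the minima on both sides as B3LYP-D3(BJ)/def2-SVP gave them, the barrier in electronic energy above the reactant at its lowest located minimum in the gas phase is 25.0 kcal/mol at B3LYP-D3(BJ)/def2-SVP, 24.2 kcal/mol at B3LYP-D3(BJ)/6-31G(d), 26.7 kcal/mol at M06-2X/6-31G(d), 25.7 kcal/mol at ωB97X-D/def2-SVP and 26.3 kcal/mol at ωB97M-V/def2-TZVP.

How does each value stand beside the one from the level that made the geometries? Taking them in turn, set against B3LYP-D3(BJ)/def2-SVP, B3LYP-D3(BJ)/6-31G(d)//B3LYP-D3(BJ)/def2-SVP moves the barrier, counted from the reactant at its lowest located minimum, by 0.8 kcal/mol: the two values count as about the same; both barriers are in electronic energy in the gas phase. Next in line, set against B3LYP-D3(BJ)/def2-SVP, ωB97X-D/def2-SVP//B3LYP-D3(BJ)/def2-SVP moves the barrier, counted from the reactant at its lowest located minimum, by 0.7 kcal/mol: the two values count as about the same; both barriers are in electronic energy in the gas phase. Then, set against B3LYP-D3(BJ)/def2-SVP, M06-2X/6-31G(d)//B3LYP-D3(BJ)/def2-SVP raises the barrier, counted from the reactant at its lowest located minimum, by 1.7 kcal/mol; both barriers are in electronic energy in the gas phase.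

Does a surrounding continuum shift the count? The calculation takes four continuum treatments in turn. Opening the series, at B3LYP-D3(BJ)/def2-SVP, in electronic energy, a conductor-like polarizable continuum model of acetonitrile in place of the gas phase moves the barrier, counted from the reactant at its lowest located minimum, by 0.7 kcal/mol: the two values count as about the same. Next comes the second treatment: at B3LYP-D3(BJ)/def2-SVP, in electronic energy, the SMD (solvation model based on density) continuum model of acetonitrile in place of the gas phase moves the barrier, counted from the reactant at its lowest located minimum, by 0.1 kcal/mol: the two values count as about the same. With the third, at B3LYP-D3(BJ)/def2-SVP, in electronic energy, a conductor-like polarizable continuum model of toluene in place of the gas phase moves the barrier, counted from the reactant at its lowest located minimum, by 0.3 kcal/mol: the two values count as about the same. Closing the series, at B3LYP-D3(BJ)/def2-SVP, in electronic energy, the SMD (solvation model based on density) continuum model of toluene in place of the gas phase moves the barrier, counted from the reactant at its lowest located minimum, by 0.5 kcal/mol: the two values count as about the same.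

Where does the step lead? It ends at the azine `[CH2:8]=[C:6]1CCCC/[C:5]1=[N:2]/[N:3]=[CH:10]/C`, with the former H8 on C10 and C8 as a methylene end on C6.

The step shows a reaction energy of -17.7 kcal/mol in electronic energy between the minima at the two ends of the path at B3LYP-D3(BJ)/def2-SVP in the gas phase.

The path carries a reaction energy of -23.6 kcal/mol in electronic energy between the minima at the two ends of the path at ωB97M-V/def2-TZVP//B3LYP-D3(BJ)/def2-SVP in the gas phase.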